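Four bonds concern us in `[BH3-:7][NH3+:9].COC[C:8](c1ccco1)=[O:1]>>[BH2:7][NH2:9].COC[C@H:8](c1ccco1)[OH:1]`: H9-O1 and H7-C8 form, while H9-N9 and B7-H7 break. As drawn, from left to right, this step is a transfer of two hydrogens from an amine borane to a carbonyl group.

Let us read the left side slowly. In `[BH3-:7][NH3+:9]` boron and nitrogen are joined to each other, B7 bearing a formal minus charge and three hydrogens, N9 a formal plus charge and three hydrogens. Two of those hydrogens are named after the atoms they start on: H7 stands on B7, and H9 stands on N9. The other molecule is the ketone `COC[C:8](=[O:1])c1ccco1`. Its carbonyl carbon C8 bears a furan ring and a methoxymethyl group, and it is double-bonded to O1. So H7 has to travel from B7 to C8, and H9 from N9 to O1.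

On the right we find the alcohol `COC[C@@H:8]([OH:1])c1ccco1`. There C8 carries the former H7, O1 carries the former H9, and C8-O1 drops to a single bond. Beside it stands `[BH2:7][NH2:9]`, with B7 and N9 still joined, each bearing two hydrogens.

Two hydrogens move between the two molecules, and the drawing alone leaves open how the four bonds share the journey along the path. To follow it we need energies and bond orders. Unless something else is named, an energy here is an electronic energy at B3LYP-D3(BJ)/def2-SVP in the gas phase, and a barrier is counted from the complex of the two partners. By bond order is meant the Wiberg bond order in the IAO basis.

We put our finger on H7, with its bonds to B7 and C8, and on H9, with its bonds to N9 and O1. In the calculation, at 27% of the stretch of the path in which the bonds change the electronic energy at B3LYP-D3(BJ)/def2-SVP in the gas phase is 10.9 kcal/mol above the complex of the two partners, with H9-O1 at 1.61 Å (bond order 0.12), H7-C8 at 1.84 Å (0.11), H9-N9 at 1.05 Å (0.77), B7-H7 at 1.23 Å (0.83).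

Where does the transition state lie along that stretch? The transition state lies at 48% of the stretch of the path in which the bonds change. How far have H9-O1, H7-C8, H9-N9 and B7-H7 come at that saddle point? The four forming and breaking bonds have made 43% of their change in bond order at the transition state, on average: by that measure (under 40% early, over 60% late) it is central; where it lies on the way, in per cent of the stretch, is another measure. And how high is it? The calculation gives a barrier of 16.5 kcal/mol in electronic energy above the complex of the two partners at B3LYP-D3(BJ)/def2-SVP in the gas phase. Beside it stands a barrier of 18.6 kcal/mol in electronic energy above the complex of the two partners at ωB97M-V/def2-TZVP//B3LYP-D3(BJ)/def2-SVP in the gas phase.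

Do H7-C8 and H9-O1 change one after the other, or do they move as a pair? Along the path H7-C8 and H9-O1 change together. And where do B7-H7 and H9-N9, the two bonds that break, reach the middle of their change? B7-H7 reaches half of its change at 48% of the stretch of the path in which the bonds change, and H9-N9 reaches half of its change at 51% of that stretch. The path has a single stage.

We return to H9-O1 and H7-C8 beyond the saddle point. In the computed path, at 97% of the stretch of the path in which the bonds change the electronic energy at B3LYP-D3(BJ)/def2-SVP in the gas phase is 1.7 kcal/mol below the complex of the two partners, with H9-O1 at 0.98 Å (bond order 0.80), H7-C8 at 1.11 Å (0.84), H9-N9 at 1.93 Å (0.08), B7-H7 at 1.87 Å (0.07). The point at 97% of that stretch is not the path's end: its energy stands 8.2 kcal/mol above the minimum at the product end of the path. Over the whole path we get a -9.9 kcal/mol reaction energy in electronic energy between the minima at the two ends of the path at B3LYP-D3(BJ)/def2-SVP in the gas phase.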